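`O=[N+]([O-])c1ccc(/[CH:7]=[CH:3]\[O:2][CH2:9][CH:1]=[CH2:4])cc1`

C7-C4 and O2-C9 are the two bonds at stake in `O=[N+]([O-])c1ccc(/[CH:7]=[CH:3]\[O:2][CH2:9][CH:1]=[CH2:4])cc1>>O=[N+]([O-])c1ccc([C@H:7]([CH2:4][CH:1]=[CH2:9])[CH:3]=[O:2])cc1`. C7-C4 forms, joining C7, which carries the aryl ring, to C4, the terminal methylene of the allyl unit. O2-C9 breaks, parting that allyl unit from the oxygen. Around them the drawing moves its double bonds: C3-O2 rises to a double bond and becomes the aldehyde, C7-C3 drops to a single bond, C1-C4 drops to a single bond, and C9-C1 rises to a double bond. The step drawn here, read from left to right, is a Claisen-type [3,3]-sigmatropic rearrangement of an allyl vinyl or allyl aryl ether, sulfide or amine.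

Which shape do the reacting atoms take at the saddle point? At the transition state C7, C3, O2, C9, C1 and C4 form a ring of six atoms, in a chair shape.

How high does that saddle point stand, and how far does the figure move from one kind of energy to the next? One convention has to be fixed for that: unless the sentence names something else, read every energy as electronic energy at ωB97M-V/def2-TZVP on geometries from B3LYP-D3(BJ)/def2-SVP in the gas phase and every barrier as measured from the reactant at its lowest located minimum. On that footing the calculation places the saddle point at a 32.2 kcal/mol barrier at ωB97M-V/def2-TZVP//B3LYP-D3(BJ)/def2-SVP in the gas phase, in electronic energy, above the reactant at its lowest located minimum.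

Does the figure stay put once the vibrations of the two structures enter? With zero-point energy counted in, the step has a 30.8 kcal/mol barrier at ωB97M-V/def2-TZVP//B3LYP-D3(BJ)/def2-SVP in the gas phase, in electronic energy with zero-point energy, above the reactant at its lowest located minimum.

The next kind of energy is enthalpy. The enthalpy of activation is the enthalpy of the transition state minus that of the reactant, which adds zero-point and thermal terms to the electronic energy difference at constant pressure. Enthalpy places the step at a 30.3 kcal/mol barrier at ωB97M-V/def2-TZVP//B3LYP-D3(BJ)/def2-SVP in the gas phase, in enthalpy, above the reactant at its lowest located minimum.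

Which number belongs to free energy? The harmonic treatment of every mode brings a 32.5 kcal/mol barrier at ωB97M-V/def2-TZVP//B3LYP-D3(BJ)/def2-SVP in the gas phase, in free energy (harmonic, 1 atm), above the reactant at its lowest located minimum.

How much hangs on the low modes? Taken after Grimme, they bring a 31.7 kcal/mol barrier at ωB97M-V/def2-TZVP//B3LYP-D3(BJ)/def2-SVP in the gas phase, in free energy (low modes after Grimme, 1 atm), above the reactant at its lowest located minimum.

The last question on the barrier is the standard state. Does the figure move when that is changed? The harmonic treatment at the other standard state brings a 32.5 kcal/mol barrier at ωB97M-V/def2-TZVP//B3LYP-D3(BJ)/def2-SVP in the gas phase, in free energy (harmonic, 1 M), above the reactant at its lowest located minimum. With the low modes after Grimme, that standard state brings a 31.7 kcal/mol barrier at ωB97M-V/def2-TZVP//B3LYP-D3(BJ)/def2-SVP in the gas phase, in free energy (low modes after Grimme, 1 M), above the reactant at its lowest located minimum.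

Where does the step lead? Past the saddle point, the path ends at the aldehyde `C=CC[C@H](C=O)c1ccc([N+](=O)[O-])cc1`. The step has a reaction energy of -12.9 kcal/mol at ωB97M-V/def2-TZVP//B3LYP-D3(BJ)/def2-SVP in the gas phase, in electronic energy, between the minima at the two ends of the path. It shows a reaction energy of -9.9 kcal/mol at B3LYP-D3(BJ)/def2-SVP in the gas phase, in electronic energy, between the minima at the two ends of the path.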